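`O[C:6](O)=[O:2].C#[C:8][C:9](C)=O`

Two hydroxyl groups sit on C6, and a methyl group and a carbonyl oxygen sit on C9, in the step as drawn, `O[C:6](O)=[O:2].C#[C:8][C:9](C)=O>>C#[C:8][C:6](O)(O)[O:2][C:9](C)=O`. What changes in this step is this: a carbon-carbon bond forms, a carbon-oxygen bond forms, a carbon-carbon bond breaks and a carbon-oxygen double bond becomes a single bond; the class of this step holds steps that start from two molecules, taken from a public data set and computed anew, that share one pattern of such changes with it. In the steps of one class the same bonds change and the same ones share an atom; the members have at most 10 non-hydrogen atoms. C6 belongs to carbonic acid, `[O:2]=[C:6](O)O`, where its third neighbour is O2, joined to it by a double bond. C9 belongs to methyl ethynyl ketone, `C#[C:8][C:9](C)=O`, where its remaining neighbour is C8, the inner carbon of a terminal alkyne. C8-C6 forms between the alkyne carbon and the central carbon of the acid. C9-O2 forms between the ketone carbon and the doubly bonded oxygen of the acid. C9-C8 breaks, which parts the acetyl unit from the ethynyl group. C6-O2 drops to a single bond. At the saddle point C8, C6, O2 and C9 make up a ring of four atoms. The product, `C#[C:8][C:6](O)(O)[O:2][C:9](C)=O`, is an acetate ester: C6 now holds the ethynyl group, the two hydroxyl groups and O2 by four single bonds, and O2 links C6 to the acetyl carbon C9. On geometries from B3LYP-D3(BJ)/def2-SVP throughout: electronic energies in the gas phase, with barriers from the separated molecules. The barrier of this step: 54.6 kcal/mol at B3LYP-D3(BJ)/def2-SVP; 57.1 kcal/mol at ωB97M-V/def2-TZVP; the move, +2.5 kcal/mol. Among the 73 steps of its class computed alike the median move is +3.8 kcal/mol; between +2.1 kcal/mol and +5.8 kcal/mol lie eight of ten: this step lies inside that span. The barrier at ωB97M-V/def2-TZVP of a next step computed alike is estimated by its barrier at B3LYP-D3(BJ)/def2-SVP with the class's median added, give or take 2.0 kcal/mol: in the class itself that held for eight of ten or more of the steps. If nothing is added, this step's barrier at B3LYP-D3(BJ)/def2-SVP is 2.5 kcal/mol off the one at ωB97M-V/def2-TZVP; adding the median gives 58.4 kcal/mol and leaves 1.3 kcal/mol: within the allowance. The 73 steps counted include this step.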